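`CCC[C-:1]([C:4](C)=[CH2:3])[N+:6](C)=[CH2:2]>>CCC[C:1]1=[C:4](C)[CH2:3][CH2:2][N:6]1C`

`C[C:4](=[CH2:3])[C-:1](c1ccc([N+](=O)[O-])cc1)[N+:6](C)=[CH2:2]>>C[C:4]1=[C:1](c2ccc([N+](=O)[O-])cc2)[N:6](C)[CH2:2][CH2:3]1`

Read from left to right, both reactions drawn here are of one class: each is a 1,5-electrocyclisation of a C-vinyl azomethine ylide.

The propyl member and the 4-nitrophenyl member share one reacting chain: C2, N6, C1, C4, C3. In each reactant, N6 carries a methyl group and a formal positive charge and is double-bonded to the methylene carbon C2. C1 carries a formal negative charge and is bonded to N6 and to C4. C4 carries a methyl group and is double-bonded to the methylene carbon C3. The two chain ends join: C2-C3 forms, and no bond breaks as drawn. N6-C2 drops to a single bond, C4-C3 drops to a single bond, and C1-C4 rises to a double bond. The one group that differs is the third substituent on C1, the middle atom of the chain. This group stands on neither end of the new bond C2-C3, and its carbon neighbour C1 is one end of C1-C4. In the propyl member it is an unbranched chain of three carbons; in the 4-nitrophenyl member it is a benzene ring joined to C1 through one ring carbon, with a nitro group in the para position. Each product is a five-membered ring holding one nitrogen atom. Around it run N6, C2, C3, C4 and C1; N6 and C4 keep their methyl groups, C1 keeps the varied group, and the formal charges on C1 and N6 are gone.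

Every barrier below is an electronic energy in the gas phase; the geometries come from B3LYP-D3(BJ)/def2-SVP for both levels; the zero of both barriers is the reactant at its lowest located minimum; a gap is called only where it is larger than 1.0 kcal/mol. For the propyl member the barrier at B3LYP-D3(BJ)/def2-SVP is 8.8 kcal/mol, for the 4-nitrophenyl member it is 12.6 kcal/mol: the two lie 3.8 kcal/mol apart, and the propyl member has the lower barrier. At ωB97M-V/def2-TZVP the calculation gives 8.2 kcal/mol for the propyl member and 11.4 kcal/mol for the 4-nitrophenyl member: the two lie 3.2 kcal/mol apart, and the propyl member has the lower barrier. Going from B3LYP-D3(BJ)/def2-SVP to ωB97M-V/def2-TZVP, the barrier of the propyl member moves by -0.6 kcal/mol, that of the 4-nitrophenyl member by -1.2 kcal/mol; the 4-nitrophenyl member's barrier less the propyl member's makes a gap of +3.8 kcal/mol before the change and of +3.2 kcal/mol after, a move of 0.6 kcal/mol. With 141 pairs of 99 reactions of this class counted, by size, the median move is 0.8 kcal/mol for a barrier and 0.4 kcal/mol for a gap, and eight gaps of ten move by 1.1 kcal/mol or less; of the 72 pairs whose gap is called at B3LYP-D3(BJ)/def2-SVP, the order at ωB97M-V/def2-TZVP is the same in 59, the reverse in none and too close to call in 13; this pair is among those counted. When a further pair of the class is taken up, the gap at B3LYP-D3(BJ)/def2-SVP stands for the gap at ωB97M-V/def2-TZVP, give or take 1.1 kcal/mol in eight cases of ten; against a gap's 0.4 kcal/mol, a barrier's own median move is 0.8 kcal/mol: twice as much or more; what is counted is what the change of level does to a pair's gap, not the error of either level. For this pair the gap's move is 0.6 kcal/mol: within the 1.1 kcal/mol that covers eight cases of ten; and the order stands: the lower barrier is the propyl member's at B3LYP-D3(BJ)/def2-SVP and at ωB97M-V/def2-TZVP.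

How often such an estimate holds was counted on some computed cases of the class; for further cases it may hold less often.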